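Look at the bonds that have to be made and broken in `CC[N+:9](=[CH2:2])[O-:1].NC(=O)[CH:7]=[CH2:6]>>CC[N:9]1[CH2:2][CH2:6][C@@H:7](C(N)=O)[O:1]1`: C2-C6 and O1-C7 form, while C2-N9 and C6-C7 each drop to a single bond. As drawn, from left to right, this step is a 1,3-dipolar cycloaddition of a nitrone to an alkene. What do you have on the left? The nitrone carries its charges on two neighbouring atoms: N9 is formally positive and O1 formally negative. N9 also bears an ethyl group and holds a double bond to C2, a methylene end with two hydrogens. The alkene has a methylene end too, C6, doubly bonded to C7, and C7 bears one hydrogen and a primary amide group. Which end goes where? Read it off the product: the methylene carbon C2 of the nitrone binds the methylene carbon C6 of the alkene, and the oxygen O1 binds C7, the carbon with the amide group. Is any bond cut outright? No: every pair of atoms bonded on the left stays bonded on the right, and N9-O1 is drawn as a single bond on both sides. What is new in the product is a saturated five-membered ring of N9, C2, C6, C7 and O1, with both formal charges gone: N9 is a neutral ring nitrogen that keeps its ethyl group, and C7 is a stereocentre bearing O1, C6, the amide group and one hydrogen. And the transition state? At the saddle point the reacting atoms form a ring of five, and its shape is endo, with the amide carbonyl group s-cis to the C6-C7 double bond. Electronic energies in the gas phase, barriers from the complex of the two partners; both levels on geometries from B3LYP-D3(BJ)/def2-SVP. At B3LYP-D3(BJ)/def2-SVP the saddle point lies 0.1 kcal/mol below the separated molecules and above the complex to which they first bind, 10.8 kcal/mol below them: the barriers here count from that complex. The depth of the complex is no sharp number here: in a double-zeta basis close partners borrow each other's basis functions, and that lowers both the complex and the transition state by a few kcal/mol against the separated molecules. This step's barrier reads 10.7 kcal/mol at B3LYP-D3(BJ)/def2-SVP and 13.2 kcal/mol at B3LYP-D3(BJ)/def2-TZVP, a move by +2.5 kcal/mol. The 386 steps of its class computed alike show +2.5 kcal/mol in the median for that change, eight of ten between +1.7 kcal/mol and +3.1 kcal/mol: this step lies inside that span. The barrier at B3LYP-D3(BJ)/def2-SVP with the class's median added came within 0.8 kcal/mol of the barrier at B3LYP-D3(BJ)/def2-TZVP in eight of ten or more of these steps: allow for as much on a next step of the class. On this step itself 10.7 kcal/mol with the median added gives 13.2 kcal/mol, 0.0 kcal/mol from the 13.2 kcal/mol at B3LYP-D3(BJ)/def2-TZVP: within that allowance; taken as it is, the barrier at B3LYP-D3(BJ)/def2-SVP misses that at B3LYP-D3(BJ)/def2-TZVP by 2.5 kcal/mol; this step is itself among the 386 steps counted.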